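For `c1coc([C:3]2=[CH:5][C@@H:4]3O[C@H:7]2[CH:1]=[CH:6]3)n1>>o1[cH:7][cH:1][cH:6][cH:4]1.c1coc([C:3]#[CH:5])n1`, with C7-C3 and C4-C5 to break and C7-C1, C6-C4, C5-C3 and C1-C6 to change their order, what happens to each molecule, and what correction and margin belong to the barrier of this step? As drawn, from left to right, this step is a retro-Diels-Alder loss of an alkyne from a 7-oxanorbornadiene to a furan.

The reactant `[CH:6]1=[CH:1][C@@H:7]2O[C@H:4]1[CH:5]=[C:3]2c1ncco1` is bicyclic: a six-membered carbon ring is spanned by one bridging oxygen, which closes two five-membered rings. The bridgeheads are C4 and C7; each bears one hydrogen and one bond to that oxygen. Two carbon bridges of two atoms each join them. In one, C4 is bonded to C6, C6 is double-bonded to C1, and C1 is bonded to C7; C6 and C1 each bear one hydrogen. In the other, C4 is bonded to C5, C5 is double-bonded to C3, and C3 is bonded to C7. C5 bears one hydrogen. C3 bears the sole substituent of the bicycle, an oxazole, a five-membered ring with one oxygen and one nitrogen, attached through the carbon that lies between those two atoms. The oxazole ring keeps all its bonds as drawn.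

The two bonds that break, C7-C3 and C4-C5, are the two links from the substituted bridge to the bridgeheads. No bond forms between atoms that were apart; the other four changes are changes of order along links already present. The furan `[cH:6]1[cH:1][cH:7]o[cH:4]1` is the new ring: C7-C1 and C6-C4 rise to double bonds, C1-C6 drops to a single bond, and the bridging oxygen keeps its two bonds. In the alkyne `[CH:5]#[C:3]c1ncco1`, C5-C3 rises to a triple bond, with one hydrogen on C5 and the oxazole ring on C3.

B3LYP-D3(BJ)/def2-SVP, gas phase, for energies, geometries and harmonic frequencies alike; in this class one molecule passes through the saddle point, and both barriers count from the reactant at its lowest located minimum. Vibrations keep half a quantum each even at absolute zero: the zero-point energy; its change on the way to the saddle point goes into the barrier. 35.8 kcal/mol in electronic energy, 33.1 kcal/mol with zero-point energy: a correction of -2.7 kcal/mol. In the 196 reactions counted for this class the median correction is -2.9 kcal/mol, four in five from -3.4 kcal/mol to -2.3 kcal/mol. What to try on a further reaction of the class: take off 2.9 kcal/mol, allow a margin of 0.6 kcal/mol; at least four cases in five stayed inside that. What the median correction gives here, 32.9 kcal/mol, misses the computed 33.1 kcal/mol by 0.2 kcal/mol: inside the margin.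

How often such an estimate holds was counted on some computed cases of the class; for further cases it may hold less often.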